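Study note on a ring opening with a hydrogen transfer. The forecaster had the drawn structures, the list of bonds that change, the level and the medium, and every number of the calculation stayed hidden from it. Partner A is `NC(N)[C:2]1([NH2:9])C[CH2:3]1`, which bears H9, C2, C3 and N9, and partner B is `[CH2:8]=[CH2:4]`, which bears C4 and C8. In partner A, C2 and C3 belong to a three-membered ring. C2 also bears N9 with its hydrogens and a carbon carrying two further amino groups, and C3 is a ring methylene. Reading the ends of the reaction: C3-C2 breaks, C3-C4 forms, N9-H9 breaks and C8-H9 forms. C2-N9 rises to a double bond and C4-C8 drops to a single bond. So the ring opens, H9 ends up on C8, and the drawn product is an open chain with a carbon-nitrogen double bond at C2. The reacting atoms form a ring of six atoms at the transition state.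

The forecaster pictured one cyclic transition state with the ring bond C3-C2 standing in for the double bond of an ordinary ene component. The forecaster reasoned that opening the ring would help, but that partner B would be a poor enophile with no group to lower its acceptor orbital. The forecaster thought overlap in the six-membered array would suffer with a single bond as the donor. The forecaster judged the barrier from that balance. The forecaster pictured C3-C2 stretched past a normal single bond but short of broken, and it pictured N9-H9 partly transferred. The forecaster reasoned that the step would release energy overall but that the new bond would form late, and it expected a transition state roughly midway.

Now the calculation. Barriers are counted from the complex of the two partners; unless something else is named they are given in electronic energy, in the gas phase, at ωB97M-V/def2-TZVP//B3LYP-D3(BJ)/def2-SVP. Start with what it costs to bend the two partners into shape: the electronic distortion energy of partner A at B3LYP-D3(BJ)/def2-SVP in the gas phase, 55.5 kcal/mol, is larger than that of partner B, 12.8 kcal/mol. Against that stands an electronic interaction energy of -24.7 kcal/mol between the two distorted partners at the transition state at B3LYP-D3(BJ)/def2-SVP in the gas phase. The 55.5 kcal/mol of electronic energy to distort partner A, the 12.8 kcal/mol of electronic energy to distort partner B and the electronic interaction energy of -24.7 kcal/mol between them add up to the barrier of 43.6 kcal/mol in electronic energy above the separated molecules at B3LYP-D3(BJ)/def2-SVP in the gas phase. The climb from the complex comes to a 58.7 kcal/mol barrier in electronic energy above the complex of the two partners at ωB97M-V/def2-TZVP//B3LYP-D3(BJ)/def2-SVP in the gas phase. The blind forecast of 40.0 kcal/mol for the barrier in electronic energy above the complex of the two partners at ωB97M-V/def2-TZVP//B3LYP-D3(BJ)/def2-SVP in the gas phase lies 18.7 kcal/mol under the calculated value. The step as a whole carries a -35.2 kcal/mol reaction energy in electronic energy between the minima at the two ends of the path at ωB97M-V/def2-TZVP//B3LYP-D3(BJ)/def2-SVP in the gas phase.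

On to the geometry, beginning with the hydrogen that leaves N9: the path runs from N9-H9 measuring 1.02 Å at the reactant end of the path to N9-H9 measuring 1.22 Å at the transition state. The forecast of 1.30 Å for N9-H9 is 0.08 Å longer than the calculated value and counts as a hit. The ring bond is next, where the path runs from C3-C2 measuring 1.51 Å at the reactant end of the path to C3-C2 measuring 2.07 Å at the transition state. As for that stretched ring bond, the forecast of 2.05 Å for C3-C2 is 0.02 Å shorter than the calculated value and counts as a hit. The new bonds come in at C8-H9 measuring 1.47 Å and C3-C4 measuring 2.27 Å. Their end values are C8-H9 measuring 1.10 Å at the product end of the path and C3-C4 measuring 1.53 Å.

A note for later: the charges are IAO charges and the bond orders are of Wiberg's kind, in the IAO basis, at B3LYP-D3(BJ)/def2-SVP. On charge flow, partner A has given up 0.11 e of charge at the transition state, and partner B has taken up 0.11 e of charge at the transition state. One atom to watch is the carbon that receives H9, with the path running from -0.29 e on C8 at the reactant end of the path to -0.42 e on C8 at the transition state. In the frontier orbitals, the gap from the HOMO of partner B to the LUMO of partner A at B3LYP-D3(BJ)/def2-SVP, 8.7 eV, is larger than the gap from the HOMO of partner A to the LUMO of partner B at B3LYP-D3(BJ)/def2-SVP, 6.2 eV.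

Now the bond orders themselves. The bond order of N9-H9 at the transition state, 0.54, is larger than that of C3-C2, 0.38, and the bond order of C8-H9 at the transition state, 0.35, is smaller than that of C3-C4, 0.44. In terms of progress, C3-C2 has covered 60% of the way to its product bond order at the transition state, and N9-H9 has covered 41% of the way to its product bond order. For the new bonds, C8-H9 has covered 36% of the way to its product bond order, and C3-C4 has covered 44% of the way to its product bond order. At the transition state, N9-H9 is less advanced than C3-C2, and N9-H9 and C8-H9 are about equally far along at the transition state. On average the four forming and breaking bonds stand at 45% of their change in bond order at the transition state. The step has a synchronicity of 0.89 at the transition state. The blind forecast that the transition state would be central holds: this is a central transition state.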